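I start with what sits around the reacting atoms in `COC(=O)[c:9]1c(=O)o[cH:5][cH:1][cH:3]1.C[C:7](C(F)(F)F)=[CH2:6]>>COC(=O)[C@:9]12C(=O)O[C@H:5]([CH:1]=[CH:3]1)[C@@:7](C)(C(F)(F)F)[CH2:6]2`. The step drawn here, read from left to right, is a Diels-Alder reaction of a 2-pyrone with an alkene. On the left, the pyrone `COC(=O)[c:9]1[cH:3][cH:1][cH:5]oc1=O` is a ring holding one oxygen, with a carbonyl group next to that oxygen. Its methyl ester group stands on C9, which is also bonded to the ring carbonyl carbon and to C3. C5 carries one hydrogen and is bonded to the ring oxygen, while C3 and C1 carry one hydrogen each. The alkene `[CH2:6]=[C:7](C)C(F)(F)F` has a methylene end, C6, with two hydrogens; its other end, C7, carries a methyl group and a trifluoromethyl group. The right-hand side is a single molecule, `COC(=O)[C@@:9]12[CH:3]=[CH:1][C@@H:5](OC1=O)[C@@:7](C)(C(F)(F)F)[CH2:6]2`. Two bonds are new: C9-C6 forms between the ester-bearing carbon and the methylene end, and C5-C7 forms between the carbon on the ring oxygen and the carbon carrying the methyl and trifluoromethyl groups. No bond is drawn as breaking outright. C6-C7 drops to a single bond, C9-C3 drops to a single bond, C1-C5 drops to a single bond, and C3-C1 rises to a double bond. In the product, C9 has four carbon neighbours: the ester carbon, the ring carbonyl carbon, C3 and C6. C9 and C5 are bridgeheads, linked by three two-atom bridges: the carbonyl carbon with the ring oxygen, C3 with C1, and C6 with C7. The drawn product fixes the configuration at C9, C5 and C7. The comparison is of electronic energies in the gas phase; the two levels differ in how the energy is computed, not in the structures: the geometries are those of B3LYP-D3(BJ)/def2-SVP; a reaction energy is the difference between the separate, relaxed molecules of the two sides. From B3LYP/def2-SVP to B3LYP-D3(BJ)/def2-SVP this step's reaction energy goes from -13.4 kcal/mol to -24.9 kcal/mol: the reaction energy shifts by -11.5 kcal/mol. Within the class, over 317 counted steps, the median shift is -10.4 kcal/mol and eight of ten fall between -12.2 kcal/mol and -8.8 kcal/mol; this step, one of those counted, lies inside that span. Given a further step of the class, the class's rule gives that step's reaction energy at B3LYP-D3(BJ)/def2-SVP as the one at B3LYP/def2-SVP less 10.4 kcal/mol, with a margin of 1.8 kcal/mol, that span's farthest reach from its median; the margin tells how well the one level can stand in for the other in this class, not how accurate either is. Worked on this step, -13.4 kcal/mol less 10.4 kcal/mol makes -23.8 kcal/mol; the value computed at B3LYP-D3(BJ)/def2-SVP is -24.9 kcal/mol, 1.1 kcal/mol away, inside the margin.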